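Bonds to make and break, by label, in `Fc1cccc(/[N:6]=[CH:3]/[CH:2]=[N+:8]=[N-:4])c1>>Fc1cccc(-[n:6]2[n:4][n:8][cH:2][cH:3]2)c1`: the atoms to watch are N6 and N4. The step drawn here, read from left to right, is a ring closure of an alpha-diazoimine to a 1,2,3-triazole.

The left side is an open chain. N6 is the imine nitrogen, double-bonded to C3, and a single bond joins C3 to C2. C2 carries the diazo group, with N8 in the middle and N4 at the free end. N8 bears a formal plus charge and N4 a formal minus charge. N6 holds a meta-fluorophenyl ring, and C3 and C2 hold one hydrogen each.

The right side is a triazole: a five-membered ring of three nitrogens and two carbons, with the fluorophenyl ring on one of the nitrogens. N6-N4 forms, and it is the one new bond, tying the two ends of the chain to each other. No bond between two atoms is gone, as drawn. Written with localised double bonds in the product ring, N6-C3 and C2-N8 each drop to a single bond and C3-C2 rises to a double bond. N6 ends up with three single bonds, to the fluorophenyl ring, C3 and N4. The formal charges on N8 and N4 are absent on the right side.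

Both reaction energies are differences between the reactant and the product, each at its lowest located minimum, product side less reactant side; geometries, harmonic frequencies and energies are all computed at B3LYP-D3(BJ)/def2-SVP in the gas phase; the class is one in which one molecule becomes another. The correction of this step is +2.2 kcal/mol: its reaction energy is -17.5 kcal/mol in electronic energy and -15.3 kcal/mol with zero-point energy. Zero-point energy is what vibrations hold even at absolute zero; as many molecules leave as entered, and what changes is how stiff the vibrations are. For the 14,077 computed steps of whatever class in which one molecule becomes another, the largest with 26 non-hydrogen atoms, 0.0 kcal/mol is the median correction, and from -0.9 kcal/mol to +1.8 kcal/mol lie four in five; where no class is known, nothing is added to the electronic reaction energy; keep a margin of 1.8 kcal/mol. For the 92 steps counted in this class alone the correction has a median of +2.1 kcal/mol and spans +1.8 kcal/mol to +2.5 kcal/mol in four cases of five; this step's own correction lies inside that range. The class's rule gives a further step's reaction energy with zero-point energy as its electronic reaction energy plus 2.1 kcal/mol, give or take 0.4 kcal/mol, that range's farthest reach from its median; the two margins come from how far the corrections scatter; the error of the level itself is in neither. This step by the coarser rule: -17.5 kcal/mol unchanged, against -15.3 kcal/mol from the calculation, a gap of 2.2 kcal/mol, outside that rule's margin of 1.8 kcal/mol. By the class's median, -17.5 kcal/mol plus 2.1 kcal/mol, the estimate for this step is -15.4 kcal/mol: a gap of 0.1 kcal/mol to the computed -15.3 kcal/mol, inside the class's margin of 0.4 kcal/mol; the nearer estimate is the class's.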